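`[cH:7]1[cH:10][cH:11][n:9][n:8][cH:3]1.O=C(c1ccco1)[CH:4]=[CH2:5]`

Which bonds have to be made and broken here, and between which of the labelled atoms C3, C4, C5 and C11? Read them off the drawing: `[cH:7]1[cH:10][cH:11][n:9][n:8][cH:3]1.O=C(c1ccco1)[CH:4]=[CH2:5]>>O=C(c1ccco1)[C@@H:4]1[C@@H:3]2[CH:7]=[CH:10][C@@H:11]([N:9]=[N:8]2)[CH2:5]1`. As drawn, from left to right, this step is a Diels-Alder reaction of an azine with an alkene.

Two bonds are new on the product side, C11-C5 and C3-C4, and no bond breaks. What are you looking at on the left? The azine is pyridazine, a six-membered ring of four carbons and two neighbouring nitrogens. Walk round it and you meet C3, C7, C10, C11, N9 and N8. C3 and C11 are the two ring carbons bonded to nitrogen, and each carries one hydrogen. The alkene is a vinyl ketone. C5 is its methylene end, with two hydrogens, and C4 carries one hydrogen and the carbonyl carbon. That carbonyl carbon is bonded on its other side to a furan ring, at the ring carbon next to the furan oxygen.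

And on the right? You have one bicyclic molecule with C3 and C11 as its bridgeheads. Three bridges of two atoms each join them: N8 and N9, C7 and C10, C4 and C5. What becomes of the bonds already there? C5-C4 drops to a single bond. In the former azine ring, C11-N9, N8-C3, C10-C11 and C7-C3 each drop to a single bond. N9-N8 rises to a double bond, and C7-C10 rises to a double bond. In the product, C4 is bonded to C3, C5, the carbonyl carbon and one hydrogen.

By reaction energy is meant the difference between the separate, relaxed molecules of the two sides; the energies are electronic, in the gas phase; one set of geometries, optimised at B3LYP-D3(BJ)/def2-SVP, serves both levels. For this step the calculation gives a reaction energy of 0.1 kcal/mol at B3LYP/def2-SVP and of -9.0 kcal/mol at B3LYP-D3(BJ)/def2-SVP, a shift of -9.1 kcal/mol; the two levels give the reaction energy opposite signs. In this class, with 586 steps counted, the shift has a median of -10.4 kcal/mol, eight of ten from -12.3 kcal/mol to -8.6 kcal/mol; among those counted, this step lies inside that span. With a further step of this class in hand, its reaction energy at B3LYP/def2-SVP less 10.4 kcal/mol stands for the one at B3LYP-D3(BJ)/def2-SVP; 1.9 kcal/mol is the margin (how far that span reaches from its median); that margin is on the change of level alone. On this step: 0.1 kcal/mol less 10.4 kcal/mol gives -10.3 kcal/mol; at B3LYP-D3(BJ)/def2-SVP the calculation gives -9.0 kcal/mol, a gap of 1.3 kcal/mol, inside the margin.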